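Start with what is drawn. Both reactions use the same aldehyde, `[O:5]=[CH:2]C1CC1`, with a cyclopropyl ring on its carbonyl carbon C2. Its partner is a four-carbon diene: `[CH2:1]=[CH:7][CH:3]=[CH2:8]` in the hydrogen member and `[CH2:8]=[CH:3]/[CH:7]=[CH:1]/Br` in the bromo member, where a bromine stands on the end carbon C1. That bromine is the one change between the two reactions. The other end of the diene, C8, is a methylene end in both members. The new bonds are C1-C2 and C8-O5. C2-O5, C1-C7 and C3-C8 drop to single bonds, and C7-C3 rises to a double bond. The product in each case holds a six-membered ring with one oxygen in it. The bromine therefore stands directly on an atom that gains a bond. In the bromo product, C1 bears the bromine and its neighbour C2 bears the cyclopropyl ring.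

The forecaster reasoned that C1 must act as the nucleophile toward C2. It expected bromine to pull electron density from that carbon, and it thought this would work against the reaction. It also expected a large atom on C1 to get in the way of the cyclopropyl-bearing C2. The forecaster concluded that the hydrogen member would have the lower barrier, and it guessed a definite gap between the two.

Energies are given in electronic energy at ωB97M-V/def2-TZVP//B3LYP-D3(BJ)/def2-SVP in the gas phase, unless something else is named, and a barrier is counted from the separated molecules. The blind forecast that the hydrogen member would have the lower barrier does not hold: the barrier in electronic energy above the separated molecules at ωB97M-V/def2-TZVP//B3LYP-D3(BJ)/def2-SVP in the gas phase for the bromo member, 27.1 kcal/mol, is lower than that for the hydrogen member, 29.0 kcal/mol. On the size of the gap, the blind forecast of 1.5 kcal/mol for the gap by which the hydrogen member would lie below the other, both barriers taken in electronic energy above the separated molecules at ωB97M-V/def2-TZVP//B3LYP-D3(BJ)/def2-SVP in the gas phase, came out 3.4 kcal/mol too large. In the calculation, the barrier in electronic energy above the separated molecules at ωB97M-V/def2-TZVP//B3LYP-D3(BJ)/def2-SVP in the gas phase of the bromo member lies 1.9 kcal/mol below that of the hydrogen member.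

Now to the transition state of each member. Both are endo, and in both the reacting atoms form a ring of six atoms. The bond orders are of Wiberg's kind, in the IAO basis and the charges are IAO charges, at B3LYP-D3(BJ)/def2-SVP. Placed along the path, the transition state is central in both members. Bromine stands on C1. The question to ask of C1-C2 is how far it has come, and the same question goes to C8-O5 at the other end of the diene. Taking those two bonds and the atoms around them in turn, the two members are about the same in the share of its change in bond order that C1-C2 has made, the share of its change in bond order that C8-O5 has made, the charge on C8, the charge on C2 and the charge on O5, all at the transition state.

C1 itself carries the bromine, and here the two members part: the charge on C1 at the transition state of the hydrogen member, -0.29 e, is more negative than that at the transition state of the bromo member, -0.22 e.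

Next comes the end of the step, with the ring closed and both new bonds in place. Between the two sides of the reaction, the reaction energy in electronic energy between the separate, relaxed molecules of the two sides at ωB97M-V/def2-TZVP//B3LYP-D3(BJ)/def2-SVP in the gas phase for the bromo member, -25.3 kcal/mol, is lower than that for the hydrogen member, -24.1 kcal/mol.

For a second reading of the two barriers, the barrier in electronic energy above the separated molecules at B3LYP-D3(BJ)/def2-SVP in the gas phase for the hydrogen member, 24.4 kcal/mol, is higher than that for the bromo member, 21.9 kcal/mol.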